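`c1coc([C@H:9]2[C@H:7]3[CH:3]=[CH:5][C@H:10]([CH:1]=[CH:4]3)[CH2:2]2)c1`

C7-C9 and C10-C2 are the two bonds to break, and C2-C9 is the bond to make double, along with the ring bonds around C7 and C10, in the step drawn here: `c1coc([C@H:9]2[C@H:7]3[CH:3]=[CH:5][C@H:10]([CH:1]=[CH:4]3)[CH2:2]2)c1>>[cH:5]1[cH:3][cH:7][cH:4][cH:1][cH:10]1.c1coc([CH:9]=[CH2:2])c1`. As drawn, from left to right, this step is a retro-Diels-Alder loss of an alkene from a bicyclooctadiene to an arene.

The reactant is a bicyclic hydrocarbon core with a furan on it. C7 and C10 are the bridgeheads, each with one hydrogen, and three bridges span them: C3 and C5, joined by a double bond; C4 and C1, joined by a double bond; and the saturated pair C9 and C2. C7 is bonded to C9 and C10 is bonded to C2, and these are the two bonds that are lost. C9 bears one hydrogen and the furan, attached through the furan carbon next to the oxygen. C2 is a methylene with two hydrogens and no substituent. C3, C5, C1 and C4 each carry one hydrogen and nothing else. The five atoms of the furan ring keep their connections throughout. As drawn, C7, C9 and C10 are stereocentres; neither product has one.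

With C7-C9 and C10-C2 gone, the six atoms C7, C3, C5, C10, C1 and C4 make up a ring of their own, which leaves as benzene with one hydrogen on each carbon. C7-C3, C7-C4, C5-C10 and C10-C1 gain double-bond character, and C3-C5 and C1-C4, double as drawn in the reactant, end up as benzene ring bonds too. C2-C9 rises to a double bond: the furan now bears a vinyl group, with C9 holding its one hydrogen and C2 a methylene end.

Electronic energies in the gas phase, barriers from the reactant at its lowest located minimum; both levels on geometries from B3LYP-D3(BJ)/def2-SVP. Between B3LYP-D3(BJ)/def2-SVP and ωB97M-V/def2-TZVP this step's barrier moves by +9.3 kcal/mol: from 23.1 kcal/mol to 32.4 kcal/mol. That move has a median of +6.8 kcal/mol in its class (78 steps computed alike) and runs from +6.0 kcal/mol to +8.0 kcal/mol in eight of ten: this step lies over the upper end of that span. A next step of this class computed alike: its barrier at B3LYP-D3(BJ)/def2-SVP plus the class's median, give or take 1.2 kcal/mol, is what to expect at ωB97M-V/def2-TZVP: it held in eight of ten or more of these steps. On this step itself 23.1 kcal/mol with the median added gives 29.9 kcal/mol, 2.5 kcal/mol from the 32.4 kcal/mol at ωB97M-V/def2-TZVP: outside that allowance.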